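What does it cost to tie the two ends of this chain together? I start from the drawing: `CC(C)/[CH:5]=[CH:11]/[CH:8]=[CH:10]\[CH:9]=[CH:2]/[CH:3]=[CH2:1]>>CC(C)[C@H:5]1[CH2:1]\[CH:3]=[CH:2]/[CH:9]=[CH:10]\[CH:8]=[CH:11]/1`. I walk the chain from one end. C1 is a methylene end, bonded to C3. Then come C2, C9, C10, C8 and C11, and the chain stops at C5, which carries the isopropyl group and one hydrogen. Four double bonds alternate along it: C1-C3, C2-C9, C10-C8 and C11-C5. On the right of the arrow the chain has closed into a ring of eight carbons. One new bond does that: C1-C5 forms. Nothing breaks outright. The rest is a shift along the chain. C3-C2, C9-C10 and C8-C11 each rise to a double bond. C1-C3, C2-C9, C10-C8 and C11-C5 each drop to a single bond. The isopropyl group sits directly on C5, and C1 carries only hydrogens. The two ends differ, then. I write down my questions. How close are C1 and C5 at the saddle point? How far has the new bond come there? Has the shift along the chain kept pace with it? Does either end take up charge? How high is the climb, and where does the step end?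

As drawn, from left to right, this step is an 8 pi electrocyclic ring closure of an octatetraene. The overall barrier would be counted from the lowest conformer of the tetraene; the reactant end of the computed path is a coiled form of the chain that lies above that conformer, so the small height over that end is not the overall barrier of the reaction.

Now the saddle point. The optimised structure has C1-C5 measuring 2.34 Å at the transition state. The finished ring has C1-C5 measuring 1.54 Å at the product end of the path. Next, how far has the bond come? Bond orders are Wiberg bond orders in the IAO basis and charges are IAO charges, at B3LYP-D3(BJ)/def2-SVP. I read a C1-C5 bond order of 0.30 at the transition state. C1-C5 stands at 27% of its change in bond order.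

Now the chain at that same point. The two outer double bonds of the tetraene show a C1-C3 bond order of 1.54 and a C11-C5 bond order of 1.49. The two inner ones show a C2-C9 bond order of 1.49 and a C10-C8 bond order of 1.48. The three bonds that end up double show a C3-C2 bond order of 1.35, a C9-C10 bond order of 1.36 and a C8-C11 bond order of 1.36.

Does either end take up charge? I set each end beside itself. The methylene end has C1 with a charge of -0.26 e at the reactant end of the path, and then C1 with a charge of -0.25 e at the transition state. The substituted end has C5 with a charge of -0.09 e at the reactant end of the path, and then C5 with a charge of -0.08 e at the transition state.

Where does all this put the saddle point on the path? The transition state is early.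

Now the height of the climb. Unless something else is named, barriers are counted from the minimum at the reactant end of the path and given in electronic energy, in the gas phase, at ωB97M-V/def2-TZVP//B3LYP-D3(BJ)/def2-SVP. I commit to that count and look across the methods. With the saddle point and the minima on both sides kept as optimised at B3LYP-D3(BJ)/def2-SVP, the barrier in electronic energy above the minimum at the reactant end of the path in the gas phase comes to 2.8 kcal/mol at B3LYP-D3(BJ)/def2-SVP, 3.5 kcal/mol at B3LYP-D3(BJ)/def2-TZVP, 5.0 kcal/mol at M06-2X/6-311+G(d,p), 6.0 kcal/mol at ωB97X-D/6-311+G(d,p) and 6.5 kcal/mol at ωB97M-V/def2-TZVP. Does a surrounding medium move it? Going from the gas phase to the SMD (solvation model based on density) continuum model of acetonitrile at B3LYP-D3(BJ)/def2-SVP, in electronic energy, moves the barrier, counted from the reactant at its lowest located minimum, by 0.8 kcal/mol: the two values count as about the same.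

One question remains: where does the step end? The closure of the ring comes with a reaction energy that comes to -21.9 kcal/mol in electronic energy between the minima at the two ends of the path at ωB97M-V/def2-TZVP//B3LYP-D3(BJ)/def2-SVP in the gas phase.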